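Here is the step as drawn: `Cl[C:3][F:1].COC(OC)[SiH:8](C)C>>COC(OC)[Si:8](C)(C)[C@H:3](Cl)[F:1]`.

I start with the bonds. C3-Si8 has to form. C3-H8 has to form. Si8-H8 has to break. That makes two bonds formed and one broken. Now the atoms. In the reactant, C3 carries just F1 and a chlorine. Si8 carries H8, two methyl groups and a carbon with two methoxy groups. In the product, C3 holds four substituents: F1, the chlorine, the former H8 and Si8. So H8 has gone from Si8 to C3, and Si8 has kept its other three groups. As drawn, from left to right, this step is an insertion of a singlet carbene into the Si-H bond of a hydrosilane.

Now I fix the structures. The saddle point and the minima on both sides were optimised at B3LYP-D3(BJ)/def2-SVP. Every other level here is a single point on those geometries. I keep the structures as they are and let only the level change.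

That leaves me with open questions. What does going from the geometry's own level to another do to the barrier? Which way does each shift go, and by how much? How high is the barrier at each level?

Unless something else is named, an energy here is an electronic energy at B3LYP-D3(BJ)/def2-SVP in the gas phase and a barrier is counted from the separated molecules.

I take the levels by name, one after the other. I begin with M06-2X/6-311+G(d,p). Set against B3LYP-D3(BJ)/def2-SVP, M06-2X/6-311+G(d,p)//B3LYP-D3(BJ)/def2-SVP moves the barrier, counted from the separated molecules, by 0.8 kcal/mol: the two values count as about the same; both barriers are in electronic energy in the gas phase. Next I go to ωB97M-V/def2-TZVP. Set against B3LYP-D3(BJ)/def2-SVP, ωB97M-V/def2-TZVP//B3LYP-D3(BJ)/def2-SVP raises the barrier, counted from the separated molecules, by 2.6 kcal/mol; both barriers are in electronic energy in the gas phase.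

Now the heights themselves, in the same order, with the geometry's own level at the head. Keeping the structures of the saddle point and of the minima on both sides as B3LYP-D3(BJ)/def2-SVP gave them, the barrier in electronic energy above the separated molecules in the gas phase is 2.2 kcal/mol at B3LYP-D3(BJ)/def2-SVP, 3.0 kcal/mol at M06-2X/6-311+G(d,p) and 4.8 kcal/mol at ωB97M-V/def2-TZVP.

One question remains: how much energy lies between the two sides of the step? I put the separate reactants on one side and the product on the other, and I go through the same three levels. The calculation gives a reaction energy of -75.7 kcal/mol between the separate, relaxed molecules of the two sides, in electronic energy at B3LYP-D3(BJ)/def2-SVP in the gas phase. Next comes a reaction energy of -76.6 kcal/mol between the separate, relaxed molecules of the two sides, in electronic energy at M06-2X/6-311+G(d,p)//B3LYP-D3(BJ)/def2-SVP in the gas phase. The third value is a reaction energy of -72.3 kcal/mol between the separate, relaxed molecules of the two sides, in electronic energy at ωB97M-V/def2-TZVP//B3LYP-D3(BJ)/def2-SVP in the gas phase.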